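How do I read two reactions off their drawings and then follow what the calculation says of each?

`C/[C:8](O)=[C:5](/C)N[CH:2]=[O:11]>>C[C:8]1(O)[O:11][CH:2]2N[C:5]21C` is the first reaction, and four of its atoms carry labels. C8 is one carbon of a carbon-carbon double bond and bears a methyl group and a hydroxyl group. C5 is the other carbon of the double bond and bears a methyl group and a nitrogen atom. The nitrogen carries one hydrogen and is bonded to C2, the carbon of a formyl group, which holds one hydrogen and a double bond to O11. The reactant `C/C(O)=C(/C)NC=O` is an open chain: an enol at one end, a formamide at the other, joined through the nitrogen.

Two bonds form. C5-C2 forms between the alkene carbon next to nitrogen and the formyl carbon, and C8-O11 forms between the hydroxyl-bearing carbon and the carbonyl oxygen. No bond breaks. C8-C5 drops to a single bond, and C2-O11 drops to a single bond too. At the saddle point the reacting atoms form a ring of four atoms. The product `C[C:8]1(O)[O:11][CH:2]2N[C:5]21C` has two rings where the reactant had none. One is a ring of four members, three carbons and one oxygen; the other is a ring of three members, two carbons and the nitrogen. The shared edge is C5-C2, the new bond. Every hydrogen stays on the atom that held it: three on each methyl group, one on the hydroxyl oxygen, one on the nitrogen, one on C2, nine bonds to hydrogen on either side of the arrow.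

`Cc1[nH][c:10](O)[cH:6][n:4]1>>CC1=[N+:4]=[C-:6][C@H:10](O)N1` is the second reaction, and it too has four named atoms. The reactant `Cc1[n:4][cH:6][c:10](O)[nH]1` is an imidazole, a ring of five members with two nitrogens and three carbons. C10 is a ring carbon that bears a hydroxyl group and is bonded to C6 and to the ring nitrogen that carries a hydrogen. C6 holds H6, the only hydrogen on a ring carbon. N4 is the ring nitrogen with no hydrogen; it is bonded to C6 on one side and to the methyl-bearing ring carbon on the other.

One bond forms and one breaks. C6-H6 breaks and C10-H6 forms; H6 goes from one ring carbon to its neighbour. C6-C10 drops to a single bond, and N4-C6 rises to a double bond. At the saddle point three of the four named atoms form a ring, and a bond that changes lies outside it. In the product `CC1=[N+:4]=[C-:6][C@H:10](O)N1` the ring of five is still there. C10 now has four single bonds: to the hydroxyl oxygen, to the former H6, to C6 and to the nitrogen that carries a hydrogen. C6 has no hydrogen left and is drawn with a negative formal charge; N4 is drawn with a positive formal charge and two double bonds, one to C6 and one to the methyl-bearing carbon. Three hydrogens sit on the methyl group, one on nitrogen, one on oxygen and one on a ring carbon, six bonds to hydrogen on either side of the arrow.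

Side by side, the drawings have some things in common. Each reactant holds a hydroxyl group on an unsaturated carbon, a nitrogen with one hydrogen, and a methyl group. In each, a carbon that began with three neighbours ends with four. They part in much else. The first reaction starts from an open chain and closes two rings among carbon, nitrogen and oxygen atoms; the second starts from a ring and keeps it. The first reaction's product is drawn with no formal charges, the second's with two. Sorted by what goes in, what comes out and what the hydrogens do, in the second reaction a hydrogen is among the atoms whose bonds form or break, in the first reaction none is; both start from one molecule and end as one.

Each barrier is counted from the minimum at the reactant end of the path; all stand at ωB97M-V/def2-TZVP on geometries from B3LYP-D3(BJ)/def2-SVP in the gas phase. A frequency calculation at B3LYP-D3(BJ)/def2-SVP gives the zero-point and thermal terms; the temperature is 298.15 K. For the first reaction, in kcal/mol: 71.8 in electronic energy, 70.0 with zero-point energy, 69.5 as an enthalpy, 70.8 as a free energy (harmonic, 1 atm), 70.7 as a free energy (low modes after Grimme, 1 M). For the second reaction, in kcal/mol: 73.7 in electronic energy, 70.5 with zero-point energy, 70.3 as an enthalpy, 70.5 as a free energy (harmonic, 1 atm), 70.6 as a free energy (low modes after Grimme, 1 M). A move of the standard state from 1 atm to 1 M changes neither free-energy barrier: one species goes in and one saddle point comes out in each reaction. The low modes' treatment after Grimme moves the first reaction's barrier by -0.1 and the second's by +0.1 kcal/mol in the last step, apart from the standard state.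

For the hydrogen shift and the closure of two rings, zero-point energy shifts the second reaction's barrier by -3.2 and the first reaction's by -1.8 kcal/mol; 1.4 kcal/mol lies between the two steps, and the lower one is the second reaction's. Counting the bonds to hydrogen off the drawings gave nine and six; the first reaction has nine modes above 2,500 cm-1 in the reactant and nine at the saddle point; the second has six and five; in both the first count equals the number of bonds to hydrogen atoms. C6-H6 breaks and C10-H6 forms in the imidazole, and in the calculation the modes above 2,500 cm-1 move the first reaction's barrier by -0.2 and the second's by -4.6 kcal/mol: the second reaction's part is the lower by 4.4 kcal/mol; all other modes together move the first's by -1.6 and the second's by +1.4 kcal/mol. Set a hydrogen shift beside a ring closure of heavy atoms: the zero-point step is the lower where a hydrogen is among the atoms whose bonds form or break, as in 79 of 100 pairs of this kind. The modes above 2,500 cm-1 are the stretches of the bonds to hydrogen; in the second reaction the hydrogen whose bond breaks has no such stretch at the saddle point, and that stretch's zero-point energy comes off the barrier. Among ring closures of its own sort, the first reaction's zero-point step, -1.8 kcal/mol, lies between the first and the last tenth of the 2,894 reactions from one molecule with no hydrogen among the atoms whose bonds form or break, whose changing bonds close a ring of four: median -1.9, first and last tenth -3.3 and -0.8 kcal/mol. Next to other shifts of a hydrogen between carbons, -3.2 kcal/mol is the second reaction's zero-point step; the 830 reactions from one molecule, where a hydrogen goes from carbon to carbon, have a median of -3.7, with the first tenth at -5.2 and the last at -2.7 kcal/mol: it lies between the two tenths. Back to the enol formamide and the imidazole side by side: the second reaction's barrier is the higher by 1.9 kcal/mol in electronic energy; in free energy (low modes after Grimme, 1 M) no more than 1.0 kcal/mol lies between the two.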